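`CO[C:8]1=[C:9](C=O)[C@H:1]2CC[C@@H:7]1[C:3]2=[O:4]>>CO[C:8]1=[CH:7]CC[CH:1]=[C:9]1C=O.[C-:3]#[O+:4]`

`CO[C:8]1=[C:9](N(C)C(C)=O)[C@H:1]2CC[C@@H:7]1[C:3]2=[O:4]>>CO[C:8]1=[CH:7]CC[CH:1]=[C:9]1N(C)C(C)=O.[C-:3]#[O+:4]`

As drawn, from left to right, either reaction is a cheletropic loss of carbon monoxide from a cyclic ketone to a diene.

The two structures differ in the group on C9: the formyl member carries a formyl group there, and the acetyl(methyl)amino member carries a nitrogen that bears a methyl group and an acetyl group. Each starting molecule is a bicyclic ketone. A ring of six carbons holds one carbon-carbon double bond, two methylene groups and two ring-junction carbons, and a single carbonyl carbon spans those junctions as a one-atom bridge. On the labels, the ring double bond runs between C8 and C9, and C8 bears a methoxy group. The junction carbons are C1, bonded to C9, and C7, bonded to C8. The bridge is C3, with its oxygen O4. In both reactions C1-C3 and C7-C3 break, and the drawing has no new bond between separate atoms. In the ring, C1-C9 rises to a double bond, C8-C7 rises to a double bond, and C9-C8 drops to a single bond; in the departing bridge, C3-O4 rises to a triple bond. The changed group stands next to an atom that loses a bond: C9 is bonded to C1, and no bond to C9 is made or broken. The products are carbon monoxide, made of C3 and O4, and the remaining ring, a diene with the methoxy group on C8 and the member's own group on C9.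

No structure is optimised anew for either level: the geometries are those of B3LYP-D3(BJ)/def2-SVP; the kind of energy and the medium stay the same throughout: electronic energy, in the gas phase; for either member a barrier is the height above the reactant at its lowest located minimum; gaps of 1.0 kcal/mol or less are left uncalled.

For the formyl member the barrier at B3LYP-D3(BJ)/def2-SVP is 35.2 kcal/mol, for the acetyl(methyl)amino member it is 32.6 kcal/mol: the two lie 2.6 kcal/mol apart, and the acetyl(methyl)amino member has the lower barrier.

At ωB97M-V/def2-TZVP the calculation gives 36.8 kcal/mol for the formyl member and 36.3 kcal/mol for the acetyl(methyl)amino member, a gap of 0.5 kcal/mol: too close to call.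

The barriers move by +1.6 kcal/mol for the formyl member and by +3.7 kcal/mol for the acetyl(methyl)amino member between B3LYP-D3(BJ)/def2-SVP and ωB97M-V/def2-TZVP; taken as the acetyl(methyl)amino member's barrier less the formyl member's, the gap is -2.6 kcal/mol at B3LYP-D3(BJ)/def2-SVP and -0.5 kcal/mol at ωB97M-V/def2-TZVP, a move of 2.1 kcal/mol.

Among 320 counted pairs that 264 reactions of the class form, 2.5 kcal/mol is the median size of a barrier's move and 0.4 kcal/mol that of a gap's; eight of ten gaps move by 0.8 kcal/mol or less; where the gap is called at B3LYP-D3(BJ)/def2-SVP, in 131 pairs, the order holds at ωB97M-V/def2-TZVP in 107, turns in none and is too close to call in 24; this pair is one of those counted.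

Where a further pair of the class comes in, the gap at ωB97M-V/def2-TZVP is usually found within 0.8 kcal/mol of the gap at B3LYP-D3(BJ)/def2-SVP; a barrier by itself moves by 2.5 kcal/mol in the median, at least twice as far as a gap (0.4 kcal/mol); none of these numbers says how accurate either level is.

Here the gap moves by 2.1 kcal/mol, which is beyond the allowance of 0.8 kcal/mol; the pair's order, called at B3LYP-D3(BJ)/def2-SVP, comes too close to call at ωB97M-V/def2-TZVP.

How often such an estimate holds was counted on some computed cases of the class; for further cases it may hold less often.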